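In `C[SiH:3](C)[C@H:6]1[CH:5]=[CH:1][CH:7]=[C:9]1c1cc(F)cc(F)c1>>C[SiH:3](C)[C@@H:5]1[CH:6]=[C:9](c2cc(F)cc(F)c2)[CH:7]=[CH:1]1`, C6 is the ring carbon that bears the dimethylsilyl group through Si3, along with one hydrogen, and its neighbour C9 bears a phenyl ring with two fluorine atoms, each meta to the bond that joins this phenyl ring to C9.

As drawn, from left to right, this step is a [1,5]-sigmatropic shift of a silyl group around a cyclopentadiene ring.

What is the reactant? Its ring has five carbons. C6 is the one saturated ring atom, joined to C5 and to C9. C5-C1 and C7-C9 are the two double bonds as drawn, and the single bond C1-C7 links them, so the ring holds a diene closed through C6. C5, C1 and C7 each bear one hydrogen. Si3 carries two methyl groups and a hydrogen besides its bond to the ring.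

Where does the silicon end up? On C5, the other ring neighbour of C6, which bears a hydrogen and no aryl group. Si3-C5 forms and Si3-C6 breaks, so one bond to silicon is made and one is lost. The two methyl groups and the hydrogen on Si3 remain in place.

What becomes of the double bonds? In the same step, C6-C9 rises to a double bond and C1-C7 rises to a double bond, while C5-C1 drops to a single bond and C7-C9 drops to a single bond.

What do the reacting atoms bear in the product? C5 is now the saturated ring atom, with Si3 and one hydrogen. C6 keeps its hydrogen alone and now stands between C5 and C9, and C9 keeps the aryl group.

Barriers from the reactant at its lowest located minimum, in electronic energy, in the gas phase, on geometries optimised at B3LYP-D3(BJ)/def2-SVP.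

Between M06-2X/def2-TZVP and ωB97M-V/def2-TZVP this step's barrier moves by +1.0 kcal/mol: from 12.6 kcal/mol to 13.6 kcal/mol. Over 212 steps of the class, computed alike, that change has a median of +1.0 kcal/mol; its middle eight tenths run from +0.7 kcal/mol to +1.1 kcal/mol: this step lies inside that span. The barrier at M06-2X/def2-TZVP with the class's median added came within 0.3 kcal/mol of the barrier at ωB97M-V/def2-TZVP in eight of ten or more of these steps: allow for as much on a next step of the class. For this step too the sum came within the allowance: 13.6 kcal/mol, 0.0 kcal/mol from its barrier at ωB97M-V/def2-TZVP.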